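`C[N+:1]([B-:7](F)(F)[CH2:3][C:2](c1cccnc1)=[CH2:9])=[CH2:4]`

Six atoms make up the ring in which the bonds change, C2, C3, B7, N1, C4 and C9, and the reaction as drawn is `C[N+:1]([B-:7](F)(F)[CH2:3][C:2](c1cccnc1)=[CH2:9])=[CH2:4]>>C[N:1]([B:7](F)F)[CH2:4][CH2:9][C:2](c1cccnc1)=[CH2:3]`. As drawn, from left to right, this step is a transfer of the allyl group from boron to the imine carbon within the adduct of an allylborane with an imine, over a ring of six, giving an aminoborane. Each side holds one molecule. On the left stands `[CH2:9]=[C:2]([CH2:3][B-:7](F)(F)[N+:1](=[CH2:4])C)c1cccnc1`, with a formal positive charge on N1 and a formal negative charge on B7, two atoms that are bonded to each other. N1 is doubly bonded to the methylene carbon C4 and also carries a methyl group. B7 carries two fluorines and the methylene carbon C3. From C3 the allyl group continues to C2, which is doubly bonded to the terminal methylene carbon C9. C2 also bears a pyridine ring, joined through a carbon one atom removed from the ring nitrogen. On the right stands the aminoborane `[CH2:3]=[C:2]([CH2:9][CH2:4][N:1](C)[B:7](F)F)c1cccnc1`, with no formal charge on any atom. The new bond is C9-C4, a carbon-carbon single bond between the two methylene ends of the left side. The bond that is gone is C3-B7. C2-C3 rises to a double bond, and C9-C2 drops to a single bond. N1-C4 also drops to a single bond. On the right, B7 has three bonds in all, and C3 is the terminal methylene carbon of the alkene. The class is one in which one molecule becomes another; both reaction energies are taken between the reactant and the product, each at its lowest located minimum, the reactant side's energy being taken off the product side's; the level is B3LYP-D3(BJ)/def2-SVP in the gas phase, for geometries and harmonic frequencies too. The correction of this step is +1.9 kcal/mol: its reaction energy is -23.7 kcal/mol in electronic energy and -21.8 kcal/mol with zero-point energy. Zero-point energy is what vibrations hold even at absolute zero; no molecule is gained or lost here, so the correction reflects stiffer or softer vibrations, not more or fewer of them. Class aside, over 14,077 computed steps in which one molecule becomes another, none larger than 26 non-hydrogen atoms, the corrections centre on a median of 0.0 kcal/mol, with four in five between -0.9 kcal/mol and +1.8 kcal/mol; without a class to go by, the estimate is the electronic reaction energy itself, give or take 1.8 kcal/mol. In this one class 42 steps are counted: median correction +1.8 kcal/mol, four fifths of them between +1.4 kcal/mol and +2.2 kcal/mol; the step told here stands inside that range. Knowing the class sharpens the estimate: add 1.8 kcal/mol to the electronic reaction energy of a further step to reach the one with zero-point energy, margin 0.4 kcal/mol, that range's farthest reach from its median; both margins are on the correction between the two kinds of energy, neither on the level's own error. Worked on this step, the rule by the count of molecules keeps -23.7 kcal/mol; computed: -21.8 kcal/mol; 1.9 kcal/mol apart, outside the count's margin of 1.8 kcal/mol. The class's rule, worked likewise: -23.7 kcal/mol plus 1.8 kcal/mol gives -21.9 kcal/mol, 0.1 kcal/mol from the computed -21.8 kcal/mol, inside the class's margin of 0.4 kcal/mol; of the two the class's rule lands nearer.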